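How high is the barrier for `CCC[CH2:8][OH:5].c1cc(C[CH:9]=[O:1])co1>>CCC[CH:8]=[O:5].c1cc(C[CH2:9][OH:1])co1`, and how far does the number differ from level to level?

Let us begin with the bonds. H8-C9 and H5-O1 have to form, while H8-C8 and O5-H5 have to break. So H8 moves from C8 over to C9, and H5 moves from O5 over to O1. In the same step C8-O5 rises to a double bond and C9-O1 drops to a single bond.

Now read the structures once more. In `CCC[CH2:8][OH:5]`, C8 bears a chain of three further carbons and O5 is the hydroxyl oxygen; `CCCC=O` is what remains when both hydrogens have gone. In `[O:1]=[CH:9]Cc1ccoc1`, C9 is the carbonyl carbon, joined through a methylene group to a five-membered ring with one oxygen in it; `OCCc1ccoc1` carries both hydrogens.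

As drawn, from left to right, this step is an uncatalysed transfer of two hydrogens from an alcohol to a carbonyl group.

The saddle point and the minima on both sides were optimised at B3LYP-D3(BJ)/def2-SVP, and every other level is a single point on those structures. That leaves three open questions. How high does the saddle point stand at each level? What reaction energy does each level give? How far does each barrier differ from the one at the level of the geometry?

The setting, unless another is named: electronic energy, B3LYP-D3(BJ)/def2-SVP, the gas phase, with a barrier measured from the separated molecules.

Take the barriers one level after another. The saddle point comes with a barrier of 17.5 kcal/mol in electronic energy above the separated molecules at B3LYP-D3(BJ)/def2-SVP in the gas phase. The first single point yields a barrier of 18.9 kcal/mol in electronic energy above the separated molecules at PBE0-D3(BJ)/def2-TZVP//B3LYP-D3(BJ)/def2-SVP in the gas phase. The second brings a barrier of 20.5 kcal/mol in electronic energy above the separated molecules at ωB97X-D/def2-SVP//B3LYP-D3(BJ)/def2-SVP in the gas phase. The third comes out with a barrier of 24.3 kcal/mol in electronic energy above the separated molecules at ωB97X-D/def2-TZVP//B3LYP-D3(BJ)/def2-SVP in the gas phase.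

Now look at the two ends of the step. The calculation opens with a -3.1 kcal/mol reaction energy in electronic energy between the separate, relaxed molecules of the two sides at B3LYP-D3(BJ)/def2-SVP in the gas phase. The first single point yields a -2.9 kcal/mol reaction energy in electronic energy between the separate, relaxed molecules of the two sides at PBE0-D3(BJ)/def2-TZVP//B3LYP-D3(BJ)/def2-SVP in the gas phase. The second brings a -3.0 kcal/mol reaction energy in electronic energy between the separate, relaxed molecules of the two sides at ωB97X-D/def2-SVP//B3LYP-D3(BJ)/def2-SVP in the gas phase. The third comes out with a -2.6 kcal/mol reaction energy in electronic energy between the separate, relaxed molecules of the two sides at ωB97X-D/def2-TZVP//B3LYP-D3(BJ)/def2-SVP in the gas phase.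

Last come the shifts against the level of the geometry, in the same order of levels. From B3LYP-D3(BJ)/def2-SVP to PBE0-D3(BJ)/def2-TZVP//B3LYP-D3(BJ)/def2-SVP the barrier, counted from the separated molecules, rises by 1.4 kcal/mol; both barriers are in electronic energy in the gas phase. For the second single point, from B3LYP-D3(BJ)/def2-SVP to ωB97X-D/def2-SVP//B3LYP-D3(BJ)/def2-SVP the barrier, counted from the separated molecules, rises by 3.0 kcal/mol; both barriers are in electronic energy in the gas phase. And for the third, from B3LYP-D3(BJ)/def2-SVP to ωB97X-D/def2-TZVP//B3LYP-D3(BJ)/def2-SVP the barrier, counted from the separated molecules, rises by 6.8 kcal/mol; both barriers are in electronic energy in the gas phase.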